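Which groups sit on the reacting atoms? Read them off the drawing: `[CH:9]#[N+:8][CH2-:4].N#C[C:2]1=[CH:6]CCC1>>N#C[C@@:2]12CCC[C@@H:6]1[CH:9]=[N:8][CH2:4]2`. As drawn, from left to right, this step is a 1,3-dipolar cycloaddition of a nitrile ylide to an alkene. Start with the alkene, which you can see is a cyclopentene ring bearing one substituent. What does C2 carry? A cyano group. And C6, the other end of the ring's double bond? One hydrogen. Now turn to the ylide, a chain of two carbons with a nitrogen between them. Its end C9 carries one hydrogen and is drawn with a triple bond to N8, which bears the formal positive charge. Its other end, C4, is a methylene end with the formal negative charge. Which bonds are new on the product side? Two of them: C9-C6 forms, and C4-C2 forms. And which are gone? You find no bond broken outright in the drawing, but C6-C2 drops to a single bond, and the triple bond of the ylide is drawn as a double bond in the product. What do you have on the right, then? One molecule in place of two, built from two five-membered rings that share one bond. The formal charges of the ylide are gone, and the nitrogen now sits in an imine. In the product C2 and C6 are both drawn as stereocentres.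

The level is B3LYP-D3(BJ)/def2-SVP in the gas phase, for geometries and harmonic frequencies too; the class is one in which two molecules become one; the two reaction energies told here are taken between the separate, relaxed molecules of the two sides, as the product side's energy less the reactant side's. In electronic energy the reaction energy is -67.8 kcal/mol, with zero-point energy -61.5 kcal/mol: this step's correction comes to +6.3 kcal/mol. The correction is a change in zero-point energy, the energy that every vibration keeps even at absolute zero: where two molecules join, part of their translation and rotation turns into new vibrations, which add to the product side's zero-point energy. For the 22,029 computed steps of whatever class in which two molecules become one, the largest with 28 non-hydrogen atoms, the corrections centre on a median of +4.5 kcal/mol, with four in five between +3.4 kcal/mol and +5.6 kcal/mol; without a class to go by, the estimate is the electronic reaction energy plus 4.5 kcal/mol, give or take 1.1 kcal/mol. That count is mostly of cycloadditions, though, and a whole class of any kind can lie outside its margin. In this class by itself 262 steps are counted: a median correction of +6.1 kcal/mol, with four in five from +5.6 kcal/mol to +6.6 kcal/mol; the step told here stands inside that range. The reaction energy with zero-point energy of a further step of this class is estimated by its electronic reaction energy plus 6.1 kcal/mol, the margin being 0.5 kcal/mol, that range's farthest reach from its median; a margin here is on the correction alone, not on the reaction energy's own accuracy. The coarser rule, worked on this step, gives -63.3 kcal/mol where the calculation has -61.5 kcal/mol: 1.8 kcal/mol apart, outside the coarser rule's margin of 1.1 kcal/mol. By the class's rule the estimate is -67.8 kcal/mol plus 6.1 kcal/mol, or -61.7 kcal/mol: a gap of 0.2 kcal/mol to the computed -61.5 kcal/mol, inside that rule's margin of 0.5 kcal/mol; on this step the class's rule is the closer of the two. With the geometries unchanged, a better level, ωB97M-V/def2-TZVP, gives this step an electronic reaction energy of -75.3 kcal/mol.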